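`[CH:8]#[N+:6][NH-:9].CC(=O)[C:2](C)=[CH2:5]>>CC(=O)[C@@:2]1(C)[CH:8]=[N:6][NH:9][CH2:5]1`

`[CH:8]#[N+:6][NH-:9].C[C:2](C)=[CH2:5]>>C[C:2]1(C)[CH:8]=[N:6][NH:9][CH2:5]1`

Each of the two reactions drawn here, read from left to right, is a 1,3-dipolar cycloaddition of a nitrile imine to an alkene.

One change separates the two: C2 carries an acetyl group in the acetyl member and a second methyl group in the methyl member, beside the methyl group that both share. The nitrile imine is the same in both: C8 bears one hydrogen, N6 is the central nitrogen with the formal plus charge, and N9 bears one hydrogen and the formal minus charge. Each alkene has its double bond between C2 and the methylene end C5. Two bonds form, C8-C2 and N9-C5, and no bond is drawn as breaking. C2-C5 drops to a single bond. C8-N6 is drawn triple in the reactant and double in the product. The changed group therefore stands directly on a reacting atom, C2, which gains the bond to C8. Each product is a five-membered ring of C2, C8, N6, N9 and C5, with a hydrogen still on N9 and both groups of C2 outside the ring.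

At 1.0 kcal/mol or less a gap counts as too close to call; no structure is optimised anew in the solvent model: the geometries are the gas-phase ones; the zero of both barriers is the separated molecules; the kind of energy and the level stay the same throughout: electronic energy, at B3LYP-D3(BJ)/def2-SVP. In the gas phase, the acetyl member has a barrier of 2.7 kcal/mol and the methyl member one of 8.5 kcal/mol; the acetyl member's is the lower by 5.8 kcal/mol. The acetyl member's barrier stands at 4.3 kcal/mol and the methyl member's at 10.9 kcal/mol in a conductor-like polarizable continuum model of acetonitrile; between the two lies a gap of 6.6 kcal/mol, the acetyl member being the lower. The acetyl member's barrier moves by +1.6 kcal/mol from the gas phase to the conductor-like model of acetonitrile, the methyl member's by +2.4 kcal/mol; the gap between the two, counted as the methyl member's barrier less the acetyl member's, changes from +5.8 kcal/mol to +6.6 kcal/mol, by 0.8 kcal/mol. Over 52 counted pairs, made of 65 reactions of this class, the sizes of the moves have these medians: 2.4 kcal/mol for a barrier, 0.4 kcal/mol for a gap; for eight of ten gaps the move is 1.1 kcal/mol or less; the order that is called in the gas phase, in 33 pairs, stands in the conductor-like model of acetonitrile in 31, is turned round in none and is too close to call in 2; this pair is one of those counted. Turning to a further pair of the class, the gap in the conductor-like model of acetonitrile is estimated as the gap in the gas phase, plus or minus 1.1 kcal/mol in eight cases of ten; against a gap's 0.4 kcal/mol, a barrier's own median move is 2.4 kcal/mol: twice as much or more; the 1.1 kcal/mol comes from the spread of the gaps' moves and says nothing of the error of the continuum model. Here the gap moves by 0.8 kcal/mol, which is within the allowance of 1.1 kcal/mol; the acetyl member has the lower barrier in the gas phase and in the conductor-like model of acetonitrile alike: the order holds.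

How often such an estimate holds was counted on some computed cases of the class; for further cases it may hold less often.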